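The first thought on seeing `C[C:1]#[N+:4][S-:2].C[C:3](c1cccnc1)=[CH2:7]>>C[C:1]1=[N:4][S:2][CH2:7][C@@:3]1(C)c1cccnc1` goes to the ends of the two reacting units: C1 and S2 are the termini of the chain through N4, and C3 and C7 are the ends of the double bond. As drawn, from left to right, this step is a 1,3-dipolar cycloaddition of a nitrile sulfide to an alkene. Partner A is `C[C:1]#[N+:4][S-:2]`, which bears C1, S2 and N4, and partner B is `[CH2:7]=[C:3](C)c1cccnc1`, which bears C3 and C7. Partner A carries a methyl group on C1, a positive formal charge on N4 and a negative formal charge on S2. Partner B has a methyl group and a pyridyl ring on C3, while C7 is a methylene end. The product as drawn holds a five-membered ring. Two bonds form, C1-C3 and S2-C7; C3-C7 drops to a single bond, and C1-N4 drops to a double bond.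

The forecaster reasoned that the two substituents on C3 would hamper the approach of C1. The forecaster expected the pyridyl ring to support partial radical or cationic character at C3 if S2-C7 ran ahead. The forecaster argued that a large, polarizable sulfur atom would bond well at long range. Both effects should push S2-C7 ahead of C1-C3. The forecaster concluded that S2-C7 would be the shorter of the two distances at the saddle point, although a carbon-sulfur single bond should be intrinsically long. The forecaster reasoned that a high-energy, weakly bound dipole and a strongly exothermic reaction would place the transition state early on the path. The forecaster expected conjugation with the pyridyl ring to ease the barrier, and that the two substituents on C3 would add to it.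

Now the calculation, beginning with the shape of the path. The path has a single stage, and its saddle point carries a single imaginary frequency of 388i cm-1. Of the stretching of the two forming bonds in the imaginary mode, C1-C3 makes up 75%. The next question is how the geometry of the two new bonds develops. In the finished ring the two new bonds reach C1-C3 at 1.55 Å at the product end of the path and S2-C7 at 1.84 Å. The optimised saddle point has C1-C3 at 2.28 Å at the transition state. The forecast of 2.45 Å for C1-C3 came out 0.17 Å too long. The second forming bond stands at S2-C7 at 2.58 Å. The forecast of 2.35 Å for S2-C7 came out 0.23 Å too short.

Distances alone leave open how much bonding exists at that point, and the electron distribution comes next. Bond orders are Wiberg bond orders in the IAO basis and charges are IAO charges, at B3LYP-D3(BJ)/def2-SVP. The two forming bonds show a C1-C3 bond order of 0.27 at the transition state and an S2-C7 bond order of 0.34. The two bonds of the starting molecules show a C1-N4 bond order of 2.19 and a C3-C7 bond order of 1.53. C1-C3 has made 29% of its change in bond order, and S2-C7 has made 34% of its change in bond order. The calculation assigns the two forming bonds a synchronicity of 0.91 at the transition state. The two forming bonds have made 32% of their change in bond order on average at the transition state. As to the position of the saddle point along the path, the blind forecast that the transition state would be early holds: the saddle point is early.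

Which pairing of frontier orbitals lies closer? Partner A brings the HOMO of partner A at -5.7 eV at B3LYP-D3(BJ)/def2-SVP, and partner B brings the LUMO of partner B at -1.3 eV at B3LYP-D3(BJ)/def2-SVP. The gap from the HOMO of partner A to the LUMO of partner B at B3LYP-D3(BJ)/def2-SVP, 4.4 eV, is smaller than the gap from the HOMO of partner B to the LUMO of partner A at B3LYP-D3(BJ)/def2-SVP, 6.4 eV.

What remains is the energy of the step, and here barriers are counted from the separated molecules; unless something else is named they are given in electronic energy, in the gas phase, at ωB97M-V/def2-TZVP//B3LYP-D3(BJ)/def2-SVP. Bringing each partner into its shape at the saddle point has a price. The electronic distortion energy of partner B at B3LYP-D3(BJ)/def2-SVP in the gas phase, 7.6 kcal/mol, is smaller than that of partner A, 17.1 kcal/mol. The 17.1 kcal/mol of electronic energy to distort partner A, the 7.6 kcal/mol of electronic energy to distort partner B and the electronic interaction energy of -20.6 kcal/mol between them add up to the barrier of 4.1 kcal/mol in electronic energy above the separated molecules at B3LYP-D3(BJ)/def2-SVP in the gas phase. Over the whole step from the separated molecules to the ring, the calculation has a reaction energy in electronic energy between the separate, relaxed molecules of the two sides at ωB97M-V/def2-TZVP//B3LYP-D3(BJ)/def2-SVP in the gas phase that comes to -47.7 kcal/mol. How high is the climb across the methods applied to these same geometries? The barrier in electronic energy above the separated molecules in the gas phase, always with the saddle point and the minima on both sides as optimised at B3LYP-D3(BJ)/def2-SVP, comes to 4.1 kcal/mol at B3LYP-D3(BJ)/def2-SVP, 6.9 kcal/mol at B3LYP-D3(BJ)/def2-TZVP, 8.4 kcal/mol at M06-2X/6-31G(d), 8.0 kcal/mol at ωB97X-D/def2-SVP and 8.6 kcal/mol at ωB97M-V/def2-TZVP. The blind forecast of 11.0 kcal/mol for the barrier in electronic energy above the separated molecules at ωB97M-V/def2-TZVP//B3LYP-D3(BJ)/def2-SVP in the gas phase came out 2.4 kcal/mol too high.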